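What has to change among the labelled atoms in `O=C(C(F)(F)F)[C:5]#[C:7][CH2:2][O:3][CH:1]=[CH2:8]>>O=C(C(F)(F)F)[C:5]([CH2:8][CH:1]=[O:3])=[C:7]=[CH2:2]`, and how high is the barrier for it?

One bond has to be made, C8-C5, and one has to be broken, O3-C2.

The step drawn here, read from left to right, is a propargyl Claisen-type [3,3]-sigmatropic rearrangement to an allene.

Start with the reactant and read along its chain. At one end stands a vinyl group: C8 is a methylene end, double-bonded to C1, and C1 carries one hydrogen and O3. O3 is an ether oxygen that links C1 to C2, a methylene carbon. C2 is bonded to C7, and C7 is triple-bonded to C5. C5 is the alkyne carbon that carries the carbonyl carbon of a ketone, and that carbonyl carbon bears a trifluoromethyl group. The molecule is an open chain, with no ring as drawn, and neither the ketone carbonyl nor the trifluoromethyl group has a bond on the list of changes.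

Now the changes. The new bond C8-C5 joins the methylene end of the vinyl group to the alkyne carbon that bears the ketone. O3-C2 breaks, which separates the ether oxygen from the methylene carbon. Four further bonds change order: C1-O3 rises to a double bond, C2-C7 rises to a double bond, C8-C1 drops to a single bond, and C7-C5 drops from a triple to a double bond. At the saddle point the reacting atoms form a ring of six atoms: C5, C7, C2, O3, C1 and C8.

The product is again an open chain. What is new in it is an aldehyde at C1, with O3 as its carbonyl oxygen, attached through the methylene C8 to C5, and an allene running through C5, C7 and C2, with a methylene end at C2.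

Counted from the reactant at its lowest located minimum: electronic energies, gas phase, geometries from B3LYP-D3(BJ)/def2-SVP throughout.

+0.9 kcal/mol: by so much this step's barrier moves from B3LYP-D3(BJ)/def2-SVP, 22.7 kcal/mol, to B3LYP-D3(BJ)/def2-TZVP, 23.6 kcal/mol.

Over 112 steps of the class, computed alike, that change has a median of -1.1 kcal/mol; its middle eight tenths run from -1.8 kcal/mol to +0.3 kcal/mol: this step lies over the upper end of that span.

In eight of ten or more of these steps the class's median, added to the barrier at B3LYP-D3(BJ)/def2-SVP, gave the barrier at B3LYP-D3(BJ)/def2-TZVP to within 1.4 kcal/mol: on a next step of the class computed alike allow for that much.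

For this step the sum is 21.6 kcal/mol and the barrier at B3LYP-D3(BJ)/def2-TZVP 23.6 kcal/mol: 2.0 kcal/mol apart, outside the allowance.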